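What actually happens, bond by bond, when these two molecules meet: `[CH:7]#[N+:6][NH-:9].C[C:4](c1ncco1)=[S:5]>>C[C@@:4]1(c2ncco2)[NH:9][N:6]=[CH:7][S:5]1`?

Start with the bonds. C7-S5 and N9-C4 have to form, and these two new bonds close a ring. C7-N6 drops to a double bond and S5-C4 drops to a single bond, while no bond breaks outright. The step drawn here, read from left to right, is a 1,3-dipolar cycloaddition of a nitrile imine to a thiocarbonyl group. To keep the two molecules apart in our heads: partner A is `[CH:7]#[N+:6][NH-:9]`, which bears N6, C7 and N9, and partner B is `C[C:4](=[S:5])c1ncco1`, which bears C4 and S5.

Now look at what sits on the reacting atoms. C7 and N9 each carry one hydrogen, N6 bears the formal plus charge and N9 the formal minus charge. C4 carries a methyl group and a five-membered ring with one nitrogen and one oxygen in it, and S5 carries nothing else. The ring drawn in the product has five atoms: C4, N9, N6, C7 and S5. That leaves several open questions. How far has each new bond come at the saddle point? Which partner gives electrons? What does it cost to bend each partner into shape? And how high is the barrier?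

Take the geometry to begin with. The optimised transition state has C7-S5 at 2.56 Å and N9-C4 at 2.64 Å at the transition state. The finished ring has a C7-S5 distance of 1.78 Å at the product end of the path and an N9-C4 distance of 1.48 Å.

To follow the changes in bonding, we need a convention: bond orders are Wiberg bond orders in the IAO basis and charges are IAO charges, at B3LYP-D3(BJ)/def2-SVP. On that scale, C7-S5 has covered 20% of the way to its product bond order at the transition state, and N9-C4 has covered 14% of the way to its product bond order. The three existing bonds show a bond order of 2.19 for C7-N6, a bond order of 1.61 for S5-C4 and a bond order of 1.51 for N6-N9. Across the pair of new bonds, the two forming bonds have made 17% of their change in bond order on average. Placed on the path between reactants and product, the transition state is early.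

Next, the electrons. Partner A has given up 0.11 e of charge at the transition state, and partner B has taken up 0.11 e of charge at the transition state. Turning to the frontier orbitals, the gap from the HOMO of partner B to the LUMO of partner A at B3LYP-D3(BJ)/def2-SVP, 5.4 eV, is larger than the gap from the HOMO of partner A to the LUMO of partner B at B3LYP-D3(BJ)/def2-SVP, 3.8 eV.

Energies come now, under one convention: what follows is enthalpy at ωB97M-V/def2-TZVP on geometries from B3LYP-D3(BJ)/def2-SVP in the gas phase wherever nothing else is named, with each barrier counted from the separated molecules. Bending the partners into their saddle-point shapes has a price, and the electronic distortion energy of partner A at B3LYP-D3(BJ)/def2-SVP in the gas phase, 4.6 kcal/mol, is larger than that of partner B, 1.4 kcal/mol. Set against that cost is an electronic interaction energy of -11.2 kcal/mol between the two distorted partners at the transition state at B3LYP-D3(BJ)/def2-SVP in the gas phase.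

So how high is the barrier? The calculation gives a barrier of -1.8 kcal/mol in enthalpy above the separated molecules at ωB97M-V/def2-TZVP//B3LYP-D3(BJ)/def2-SVP in the gas phase. Beside it stands a barrier of 2.5 kcal/mol in enthalpy above the complex of the two partners at ωB97M-V/def2-TZVP//B3LYP-D3(BJ)/def2-SVP in the gas phase. The minus sign means that the saddle point lies below the separated molecules, which first bind to a complex 4.3 kcal/mol below them.

And where does the step end? The path closes with a reaction energy of -61.5 kcal/mol in enthalpy between the separate, relaxed molecules of the two sides at ωB97M-V/def2-TZVP//B3LYP-D3(BJ)/def2-SVP in the gas phase.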